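The bonds to be made and broken can be read from the labelled reaction `C[N+:6](C)([O-:2])[CH2:5][C:3]#[C:9]c1ccccc1>>C[N:6](C)[O:2][C:9](c1ccccc1)=[C:3]=[CH2:5]`: C9-O2 forms and C5-N6 breaks. In the reactant, N6 bears a formal positive charge and O2 a formal negative charge, while the methylene carbon C5 links N6 to the alkyne carbon C3, and C9 carries the phenyl ring. In the product both formal charges are gone, and O2 stands between N6 and C9. C3-C5 rises to a double bond, and C9-C3, drawn triple in the reactant, is drawn double in the product. As drawn, from left to right, this step is a [2,3] shift of propargylamine N-oxides to O-allenyl hydroxylamines.

The saddle point and the minima on both sides were optimised at B3LYP-D3(BJ)/def2-SVP in the gas phase; every other level in this discussion is a single point on those geometries. How high is the barrier at the geometry's own level? What does each of the other levels give on the same structures? And what reaction energy does each level give? The discussion concerns this one saddle point and these levels alone.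

For the energies, barriers are counted from the reactant at its lowest located minimum; unless something else is named they are given in electronic energy, in the gas phase, at B3LYP-D3(BJ)/def2-SVP. The geometry's own level gives a 13.2 kcal/mol barrier in electronic energy above the reactant at its lowest located minimum at B3LYP-D3(BJ)/def2-SVP in the gas phase. The single point with the dispersion term left out gives a 14.5 kcal/mol barrier in electronic energy above the reactant at its lowest located minimum at B3LYP/def2-SVP//B3LYP-D3(BJ)/def2-SVP in the gas phase. The remaining single point gives a 23.1 kcal/mol barrier in electronic energy above the reactant at its lowest located minimum at ωB97M-V/def2-TZVP//B3LYP-D3(BJ)/def2-SVP in the gas phase.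

Now the product end of the path. The geometry's own level gives a -18.9 kcal/mol reaction energy in electronic energy between the reactant and the product, each at its lowest located minimum at B3LYP-D3(BJ)/def2-SVP in the gas phase. The single point with the dispersion term left out gives a -19.4 kcal/mol reaction energy in electronic energy between the reactant and the product, each at its lowest located minimum at B3LYP/def2-SVP//B3LYP-D3(BJ)/def2-SVP in the gas phase. The remaining single point gives a -12.8 kcal/mol reaction energy in electronic energy between the reactant and the product, each at its lowest located minimum at ωB97M-V/def2-TZVP//B3LYP-D3(BJ)/def2-SVP in the gas phase.

The barriers can now be set against one reference, in the same order of levels. For the dispersion term, at B3LYP-D3(BJ)/def2-SVP, in electronic energy, the D3(BJ) dispersion term lowers the barrier, counted from the reactant at its lowest located minimum, by 1.3 kcal/mol. For the remaining level, with B3LYP-D3(BJ)/def2-SVP as the reference, ωB97M-V/def2-TZVP//B3LYP-D3(BJ)/def2-SVP gives a barrier, counted from the reactant at its lowest located minimum, that is 9.9 kcal/mol higher, in electronic energy in the gas phase.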